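In the drawing `CC/[CH:4]=[O+:1]/[BH3-:7]>>CC[CH2:4][O:1][BH2:7]`, the bonds to deal with are these: H7-C4 forms and B7-H7 breaks, with hydrogen H7 moving from boron to the aldehyde carbon, and C4-O1 drops to a single bond. The starting material is the adduct of propanal and borane. Its carbonyl oxygen O1 is joined to boron B7, with a formal plus charge on O1 and a formal minus charge on B7. Boron B7 carries three hydrogens, and H7 is one of them. The aldehyde carbon C4 is double-bonded to O1 and carries one hydrogen of its own and an ethyl group. The product is a neutral propoxyborane, and both formal charges are gone. Carbon C4 now bears two hydrogens, O1 has single bonds to C4 and B7, and B7 is left with two hydrogens.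

Of this reaction's class 33 reactions are computed by us and summarised on a card (the numbers of one class's reactions, counted together); each is, as drawn, a hydride shift from boron to carbon in the Lewis adduct of a borane and a carbonyl compound; all of them start from the adduct of an aldehyde whose formyl group stands on a saturated carbon or an aromatic ring, or a ketone, and borane or dimethylborane, and have their barrier counted from that adduct, not from the free reactants. The level is ωB97M-V/def2-TZVP//B3LYP-D3(BJ)/def2-SVP in the gas phase, the energies are electronic, and a barrier counts from the minimum at the reactant end of the path. The card's median barrier is 13.2 kcal/mol, and eight of ten of its barriers lie between 10.3 kcal/mol and 14.2 kcal/mol. Estimating each member by the median of all the others gives a mean absolute error of 1.3 kcal/mol, and 82% of the members come out within two kcal/mol. The other members' median gives this reaction 13.0 kcal/mol. Computed, this reaction's barrier comes to 13.7 kcal/mol. Among the card's barriers this one lies inside the span that holds eight of ten. At 0.7 kcal/mol too low, the estimate's miss is smaller than the card's mean error of 1.3 kcal/mol. At the saddle point, H7-C4 measures 1.92 Å to 2.11 Å in eight of ten of the card's reactions, 1.98 Å by the card's estimate and 2.11 Å in the calculation; B7-H7 measures 1.24 Å to 1.26 Å in eight of ten of the card's reactions, 1.25 Å by the card's estimate and 1.24 Å in the calculation.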